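Drawn as `Cl[c:6]1o[cH:4][cH:8][cH:3]1.Clc1ccccc1[CH:5]=[O:7]>>Clc1ccccc1[C@H:5]1[C@@:6]2(Cl)O[C@H:4]([CH:8]=[CH:3]2)[O:7]1`, the step has to make two new bonds, C6-C5 and C4-O7. Alongside them, C5-O7 drops to a single bond, C6-C3 and C8-C4 drop to single bonds, and C3-C8 rises to a double bond. In the product C6 carries the chlorine, the ring oxygen, C3 and C5, while C4 carries a hydrogen, the ring oxygen, C8 and O7; the ring oxygen thus bridges C6 and C4.

This discussion sets two partners of `Cl[c:6]1[cH:3][cH:8][cH:4]o1` side by side: `[O:7]=[CH:5]c1ccccc1Cl`, the 2-chlorophenyl member, and `CC(=O)OC[CH:5]=[O:7]`, the acetoxymethyl member. The one change is the group on C5. In the 2-chlorophenyl member C5 is attached to a ring carbon whose neighbour bears chlorine; in the acetoxymethyl member it is attached to a methylene carbon that leads through oxygen to the ester group. The varied group stands directly on an atom that gains a bond, C5 of the new C6-C5, and one atom away from O7, the end of the new C4-O7.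

What does the exchange do to the barrier? At the transition state, how long is each forming bond? Where does the step end?

What follows is electronic energy at ωB97M-V/def2-TZVP on geometries from B3LYP-D3(BJ)/def2-SVP in the gas phase, with each barrier counted from the separated molecules, wherever nothing else is named. On that basis, going from the 2-chlorophenyl member to the acetoxymethyl member raises the barrier in electronic energy above the separated molecules at ωB97M-V/def2-TZVP//B3LYP-D3(BJ)/def2-SVP in the gas phase by 1.6 kcal/mol, from 23.4 kcal/mol to 25.0 kcal/mol.

The transition states come next, the two members side by side. The group stands on C5. The bond to ask about next is C6-C5. In the optimised structures, C6-C5 at the transition state of the 2-chlorophenyl member, 2.01 Å, is longer than that bond at the transition state of the acetoxymethyl member, 1.95 Å. Attention then passes to the other end of the reacting atoms, where O7 meets C4. There, C4-O7 at the transition state of the 2-chlorophenyl member, 1.85 Å, is shorter than that bond at the transition state of the acetoxymethyl member, 1.98 Å.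

Distances are one description of these structures, and bond orders are another. By bond order is meant the Wiberg bond order in the IAO basis, at B3LYP-D3(BJ)/def2-SVP. How much of the change have the forming bonds made at this point? On that scale, the mean share of their change in bond order that the two forming bonds have made at the transition state of the 2-chlorophenyl member, 54%, and that at the transition state of the acetoxymethyl member, 50%, are about the same. Within the 2-chlorophenyl member, at the transition state of the 2-chlorophenyl member, C6-C5 and C4-O7 are about equally far along. How evenly do the two forming bonds change across the pair? The synchronicity at the transition state of the acetoxymethyl member, 0.84, is smaller than that at the transition state of the 2-chlorophenyl member, 0.96. As for the position on the path, the transition state is central in both members.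

The end of the step remains. The reaction energy in electronic energy between the separate, relaxed molecules of the two sides at ωB97M-V/def2-TZVP//B3LYP-D3(BJ)/def2-SVP in the gas phase for the 2-chlorophenyl member, 0.1 kcal/mol, is higher than that for the acetoxymethyl member, -1.5 kcal/mol. Beside the barriers above stands a second pair: the barrier in electronic energy above the separated molecules at B3LYP-D3(BJ)/def2-SVP in the gas phase for the 2-chlorophenyl member, 22.3 kcal/mol, and that for the acetoxymethyl member, 22.7 kcal/mol, are about the same.

Which of the two forming distances at the transition state goes with the lower barrier in this pair?

In this pair the lower barrier in electronic energy above the separated molecules at ωB97M-V/def2-TZVP//B3LYP-D3(BJ)/def2-SVP in the gas phase goes with the shorter C4-O7 distance at the transition state. The members are compared by their exo transition states, and the endo ones are left out.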